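Reading the groups straight off the drawing of the step: `[H]/[N:6]=[C:9](\N)ON.C[C:2](C)([NH2:8])[CH3:4]>>C[C:2](C)=[NH:8].NO[C:9](N)([NH2:6])[CH3:4]`. C9 carries three heteroatoms: a double bond to N6, which bears one hydrogen, a single bond to an amino nitrogen, and a single bond to an oxygen that itself carries an amino group. C9 has no carbon neighbour as drawn. The partner is tert-butylamine. C2 carries three methyl groups, two unlabelled and the one whose carbon is C4, and its fourth bond goes to N8. C2 has no hydrogen of its own. N8 is an amino nitrogen with two hydrogens, and H8 is one of them. Neither molecule has a formal charge or a ring. By its class are meant the steps of two public data sets, computed anew, that share its pattern of bonds formed, broken and changed in order between the same elements.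

Now the step itself, for when I come back to this. Two bonds form and two break. C2-C4 breaks and C4-C9 forms: the methyl group with C4 changes its carbon partner, from C2 to C9. N8-H8 breaks and H8-N6 forms: H8 changes its nitrogen partner, from N8 to N6. C2-N8 rises to a double bond, and C9-N6 drops to a single bond. At the saddle point the reacting atoms form a ring of six atoms, running C2, C4, C9, N6, H8, N8 and back to C2. The two unlabelled methyl groups on C2 and the amino and aminooxy groups on C9 have no bond that changes. The products are `C[C:2](C)=[NH:8]`, an imine with N8 as its nitrogen and one hydrogen left on it, and `[CH3:4][C:9](N)([NH2:6])ON`, in which C9 holds a methyl group, two amino groups and the aminooxy group, all on single bonds.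

Geometries from B3LYP-D3(BJ)/def2-SVP; on them electronic energies in the gas phase, barriers from the separated molecules. At M06-2X/def2-TZVP this step's barrier is 83.7 kcal/mol, at ωB97M-V/def2-TZVP 84.2 kcal/mol: a move by +0.5 kcal/mol. Of its class 88 steps are computed alike: for them that move has a median of +1.9 kcal/mol, and eight of ten lie between +0.4 kcal/mol and +2.6 kcal/mol: this step lies inside that span. What to allow for on a next step of this class computed alike: 1.5 kcal/mol around the barrier at M06-2X/def2-TZVP with the class's median added, as in eight of ten or more of these steps. For this step too the sum came within the allowance: 85.6 kcal/mol, 1.4 kcal/mol from its barrier at ωB97M-V/def2-TZVP; with nothing added the two barriers lie 0.5 kcal/mol apart; this step is one of the 88 steps counted.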